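Let us start at the reactant end of the path, with the two partners on the board and every bond as drawn: `Cl[Si:6]Cl.CC[SiH3:8]>>CC[SiH2:8][SiH:6](Cl)Cl`. As drawn, from left to right, this step is an insertion of a silylene into the Si-H bond of a hydrosilane. The silylene in this step bears two chlorine atoms on its silicon.

Let us count what each silicon holds on the left-hand side. Si6 is bonded to its two chlorine atoms and to nothing else. Si8 is bonded to the methylene carbon of the ethyl group, to two hydrogens that carry no label, and to H8, the hydrogen we are going to follow. Now the right-hand side. Si6 is bonded to both chlorine atoms, to the former H8 and to Si8, four neighbours in all. Si8 keeps its ethyl group and its two unnamed hydrogens, and Si6 stands where H8 stood. Reading the two sides against each other gives us the whole list of changes. Si6-Si8 forms. Si6-H8 forms. Si8-H8 breaks. So two bonds form and one breaks. The bonds to the chlorine atoms and those inside the ethyl group stay as drawn on both sides.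

What the board cannot give us is the energy along the way or where the atoms stand at each point of it, and for those we turn to the calculation. Two conventions go up in the corner of the board. Energies are given in electronic energy at B3LYP-D3(BJ)/def2-SVP in the gas phase and a barrier is counted from the complex of the two partners, unless something else is named. By bond order is meant the Wiberg bond order in the IAO basis.

We now walk along the path with our eyes on Si6, Si8 and H8, and stop at a point on the climb: the point at 25% of the stretch of the path in which the bonds change has an electronic energy at B3LYP-D3(BJ)/def2-SVP in the gas phase of 14.6 kcal/mol above the complex of the two partners, with 2.69 Å for Si6-Si8 (bond order 0.25), 1.86 Å for Si6-H8 (0.30), 1.53 Å for Si8-H8 (0.66).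

We go on with Si6 and Si8 in view. Where does the transition state lie? The transition state comes at 64% of the stretch of the path in which the bonds change. How far have the bond changes come there? Judged by how far the bond changes have come at the transition state, 61% on average (under 40% early, over 60% late), the transition state is late; the per cent of the stretch says where it lies on the way, which is another measure. And how high is that point? The calculation finds a barrier of 25.4 kcal/mol above the complex of the two partners, in electronic energy at B3LYP-D3(BJ)/def2-SVP in the gas phase. Beside it we write a barrier of 20.5 kcal/mol above the complex of the two partners, in electronic energy at ωB97M-V/def2-TZVP//B3LYP-D3(BJ)/def2-SVP in the gas phase. Along the path the bonds change in one stage.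

We stay with H8 and its two silicon neighbours: the point at 100% of the stretch of the path in which the bonds change has an electronic energy at B3LYP-D3(BJ)/def2-SVP in the gas phase of 12.0 kcal/mol above the complex of the two partners, with 2.34 Å for Si6-Si8 (bond order 0.90), 1.54 Å for Si6-H8 (0.85), 2.29 Å for Si8-H8 (0.05). From the point at 100% of that stretch the energy has 37.2 kcal/mol yet to fall to the minimum at the product end of the path. The calculation gives a -25.2 kcal/mol reaction energy between the minima at the two ends of the path, in electronic energy at B3LYP-D3(BJ)/def2-SVP in the gas phase.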